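Exam question: which bonds change in the step `C[c:7]1[n:2][n:6][n:9](-c2ccc(-c3c(F)c(F)c(F)c(F)c3F)cc2)[n:3]1>>C[C:7]#[N+:3][N-:9]c1ccc(-c2c(F)c(F)c(F)c(F)c2F)cc1.[N:2]#[N:6]`, and what barrier does it carry? The step drawn here, read from left to right, is a loss of dinitrogen from a 2,5-disubstituted tetrazole to a nitrile imine.

C7-N2 breaks and N9-N6 breaks; C7-N3 rises to a triple bond and N6-N2 rises to a triple bond. No bond forms between atoms that are unbonded in the reactant.

The reactant `C[c:7]1[n:2][n:6][n:9](-c2ccc(-c3c(F)c(F)c(F)c(F)c3F)cc2)[n:3]1` is built on a five-membered ring of one carbon and four nitrogens, which runs C7, N2, N6, N9, N3 and back to C7. C7 is the only carbon of that ring; its ring neighbours are N2 and N3, and it carries a methyl group outside the ring. N9 has N6 and N3 as its ring neighbours and is the one ring nitrogen with a substituent: a para-disubstituted benzene ring, whose opposite carbon carries a pentafluorophenyl ring with fluorine on all five free positions. N2, N6 and N3 carry no substituent.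

All four bonds that change lie in the five-membered ring. The methyl group and the two six-membered rings keep their bonds as drawn.

The ring opens at two places and the molecule parts into two products. N2 and N6, neighbours in the ring, make up dinitrogen `N#N` and bear nothing else. C7, N3 and N9 remain as an open chain in `C[C:7]#[N+:3][N-:9]c1ccc(-c2c(F)c(F)c(F)c(F)c2F)cc1`: C7 bears the methyl group, N3 stands in the middle with a formal positive charge, and N9 bears a formal negative charge and the aryl substituent.

Counted from the minimum at the reactant end of the path: electronic energies, gas phase, geometries from B3LYP-D3(BJ)/def2-SVP throughout. 38.1 kcal/mol at B3LYP-D3(BJ)/def2-SVP, 34.8 kcal/mol at B3LYP-D3(BJ)/def2-TZVP: this step's barrier moves by -3.3 kcal/mol between the two. For that change the class's median is -3.4 kcal/mol over 40 steps computed alike; eight of ten lie between -3.6 kcal/mol and -3.3 kcal/mol; this step lies at the upper edge of that span. For a next step of this class computed alike: add the class's median to the barrier at B3LYP-D3(BJ)/def2-SVP and allow for 0.2 kcal/mol: so near the sum came to the barrier at B3LYP-D3(BJ)/def2-TZVP in eight of ten or more of these steps. Held against this step: the sum, 34.7 kcal/mol, lies 0.1 kcal/mol from the barrier at B3LYP-D3(BJ)/def2-TZVP, 34.8 kcal/mol: inside the allowance.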